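Take the drawing and ask what stands on each reacting atom: `C/[CH:8]=[CH:4]/[CH:9]=[O:5].C/[CH:2]=[CH:6]/c1ccco1>>C[C@@H:8]1[CH:4]=[CH:9][O:5][C@@H:2](C)[C@@H:6]1c1ccco1`. In the aldehyde, C8 carries a methyl group, C4 carries hydrogen alone, and C9 is the carbonyl carbon, double-bonded to O5. In the other molecule, C2 carries a methyl group and C6 carries the furan ring. As drawn, from left to right, this step is a hetero-Diels-Alder reaction of a heterodiene with an alkene. Two bonds form: C8-C6 and O5-C2. C4-C9 rises to a double bond. C8-C4 drops to a single bond, C9-O5 drops to a single bond, and C6-C2 drops to a single bond. The product is drawn with a six-membered ring through C8, C4, C9, O5, C2 and C6, and that ring keeps both methyl groups and carries the furan ring on C6.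

What has to be known about the path itself? A saddle point has to exist, and the calculation has one: there the reacting atoms form a ring of six atoms, with an endo shape. The saddle point and the minima on both sides were optimised at B3LYP-D3(BJ)/def2-SVP in the gas phase. Every other level named from here on is a single point on those optimised structures.

Three questions stay open. How high is the barrier at the level of the optimisation? What is the energy of the whole step there? And how far do these two numbers differ from level to level?

From here on, unless the sentence names something else, read every energy as electronic energy at B3LYP-D3(BJ)/def2-SVP in the gas phase and every barrier as measured from the separated molecules. For the saddle point, the calculation gives a 17.7 kcal/mol barrier in electronic energy above the separated molecules at B3LYP-D3(BJ)/def2-SVP in the gas phase. The whole step carries a reaction energy that comes to -23.9 kcal/mol in electronic energy between the separate, relaxed molecules of the two sides at B3LYP-D3(BJ)/def2-SVP in the gas phase.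

A sceptic asks next what one added term contributes to that number. At B3LYP-D3(BJ)/def2-SVP, in electronic energy, the D3(BJ) dispersion term lowers the barrier, counted from the separated molecules, by 11.1 kcal/mol. With that term left out, the saddle point stands at a 28.8 kcal/mol barrier in electronic energy above the separated molecules at B3LYP/def2-SVP//B3LYP-D3(BJ)/def2-SVP in the gas phase. For the whole step, the counterpart is a reaction energy that comes to -14.1 kcal/mol in electronic energy between the separate, relaxed molecules of the two sides at B3LYP/def2-SVP//B3LYP-D3(BJ)/def2-SVP in the gas phase.

What happens on the same basis set with another method? The next level to question is PBE0-D3(BJ)/def2-SVP. Its answer for the saddle point is a 16.0 kcal/mol barrier in electronic energy above the separated molecules at PBE0-D3(BJ)/def2-SVP//B3LYP-D3(BJ)/def2-SVP in the gas phase. From B3LYP-D3(BJ)/def2-SVP to PBE0-D3(BJ)/def2-SVP//B3LYP-D3(BJ)/def2-SVP the barrier, counted from the separated molecules, falls by 1.7 kcal/mol; both barriers are in electronic energy in the gas phase. The whole step here comes out with a reaction energy that comes to -32.4 kcal/mol in electronic energy between the separate, relaxed molecules of the two sides at PBE0-D3(BJ)/def2-SVP//B3LYP-D3(BJ)/def2-SVP in the gas phase.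

Now keep that method and take another basis set, which is what PBE0-D3(BJ)/def2-TZVP does. Which barrier does this give? The saddle point now stands at a 19.9 kcal/mol barrier in electronic energy above the separated molecules at PBE0-D3(BJ)/def2-TZVP//B3LYP-D3(BJ)/def2-SVP in the gas phase. From B3LYP-D3(BJ)/def2-SVP to PBE0-D3(BJ)/def2-TZVP//B3LYP-D3(BJ)/def2-SVP the barrier, counted from the separated molecules, rises by 2.2 kcal/mol; both barriers are in electronic energy in the gas phase. For the whole step there is a reaction energy that comes to -26.5 kcal/mol in electronic energy between the separate, relaxed molecules of the two sides at PBE0-D3(BJ)/def2-TZVP//B3LYP-D3(BJ)/def2-SVP in the gas phase.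

One level remains to be checked, M06-2X/def2-TZVP, on that same basis set. What does it say of the two quantities? Its saddle point stands at a 24.0 kcal/mol barrier in electronic energy above the separated molecules at M06-2X/def2-TZVP//B3LYP-D3(BJ)/def2-SVP in the gas phase. Its whole step carries a reaction energy that comes to -25.9 kcal/mol in electronic energy between the separate, relaxed molecules of the two sides at M06-2X/def2-TZVP//B3LYP-D3(BJ)/def2-SVP in the gas phase. From B3LYP-D3(BJ)/def2-SVP to M06-2X/def2-TZVP//B3LYP-D3(BJ)/def2-SVP the barrier, counted from the separated molecules, rises by 6.3 kcal/mol; both barriers are in electronic energy in the gas phase.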